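What has to happen to turn `C/[N:4]=[C:5](/[O:9][c:1]1ccc(C(=O)OC)cc1)C(F)(F)F` into `COC(=O)c1ccc(N(C)C(=O)C(F)(F)F)cc1`, and how high is the barrier?

Start with the bonds that have to be made and broken: C1-N4 forms and C1-O9 breaks, as the labels in `COC(=O)c1cc[c:1]([O:9]/[C:5](C(F)(F)F)=[N:4]/C)cc1>>COC(=O)c1cc[c:1]([N:4](C)[C:5](C(F)(F)F)=[O:9])cc1` mark them. The step drawn here, read from left to right, is a Chapman rearrangement.

Now take the reactant atom by atom. It is an aryl imidate, a single neutral molecule. Its benzene ring carries a methyl ester group on one carbon, and the carbon directly across the ring is C1. C1 is bonded to O9, and O9 links the ring to C5. C5 bears a trifluoromethyl group and is joined by a double bond to N4. N4 bears a methyl group and has no bond to the ring. The chain therefore runs from C1 through O9 and C5 to N4, and the two atoms that must become bonded, C1 and N4, are its two ends.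

Two further bonds change in the same step. O9-C5 rises to a double bond, and C5-N4 drops to a single bond. No atom enters or leaves, so reactant and product are isomers.

The product is a tertiary amide. Its new bonds are C1-N4 and the carbonyl double bond O9-C5. N4 now bears the ring, its methyl group and C5, while O9 is bonded to C5 alone. The ester group across the ring and the trifluoromethyl group on C5 are the same as drawn on both sides.

Barriers from the reactant at its lowest located minimum, in electronic energy, in the gas phase, on geometries optimised at B3LYP-D3(BJ)/def2-SVP. Between B3LYP/def2-SVP and B3LYP-D3(BJ)/def2-SVP this step's barrier moves by -0.2 kcal/mol: from 42.1 kcal/mol to 41.9 kcal/mol. The class's own record, 102 steps computed alike: a median move of -0.3 kcal/mol, eight of ten from -1.2 kcal/mol to +0.2 kcal/mol: this step lies inside that span. Between B3LYP/def2-SVP and B3LYP-D3(BJ)/def2-SVP the class's median move is small, -0.3 kcal/mol: on a next step of this class computed alike it is the allowance that counts: 0.9 kcal/mol around the barrier at B3LYP/def2-SVP with the median added, as in eight of ten or more of these steps. This step's own sum, 41.8 kcal/mol, misses its barrier at B3LYP-D3(BJ)/def2-SVP by 0.1 kcal/mol: within the allowance.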